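How does `CO[C:3](C)=[C:1]=O` combine with `[O:7]=[CH:9]CF` to give `CO[C@@]1(C)C(=O)O[C@@H]1CF`, and how high is the climb?

Let us begin with what the drawings show. C3 carries a methoxy group and a methyl group, and it is doubly bonded to C1. C1 in turn carries a doubly bonded oxygen. In the other reactant, C9 carries one hydrogen and a fluoromethyl group, and it is doubly bonded to O7. The product holds a four-membered ring. Its members are C3, C1, O7 and C9, with the methoxy and methyl groups still on C3 and the fluoromethyl group still on C9. Two bonds form in this step: C3-C9 forms and C1-O7 forms. C3-C1 drops to a single bond, and C9-O7 drops to a single bond.

From these structures one would expect C1 to be the strongly electrophilic centre and O7 the nucleophilic end of a polar carbonyl. The methoxy group should make C3 more nucleophilic for the second contact, and the fluoromethyl group should make C9 a better electrophile. The forecaster reasoned that C1-O7 would change before C3-C9. The forecaster pictured a flat region past the transition state in which C3-C9 would close in a second stage. The path would then run in two stages under a single transition state. The forecaster concluded that this transition state would sit at a central position. The forecaster reasoned that the reorganisation of the cumulene and the carbonyl would cost energy, and that the donor-acceptor pairing of the substituents would lower that cost somewhat. The forecaster assumed that no catalyst or solvent would stabilise the polar region of the path.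

Now let us walk along the path, and for that we need a convention for its energies: unless something else is named, an energy here is an electronic energy at B3LYP-D3(BJ)/def2-SVP in the gas phase, and a barrier is counted from the complex of the two partners. The bonds need a convention as well: the charges are IAO charges and the bond orders are of Wiberg's kind, in the IAO basis.

Start at the reactant end of the path and look at the two forming bonds, C3-C9 and C1-O7. 1% into the stretch of the path in which the bonds change, the electronic energy at B3LYP-D3(BJ)/def2-SVP in the gas phase stands at 13.2 kcal/mol above the complex of the two partners; C3-C9 is 2.57 Å long (bond order 0.08), C1-O7 is 2.46 Å long (0.05).

Where on this stretch does the summit lie? The transition state comes at 25% of the stretch of the path in which the bonds change. The height of that transition state comes out as a 19.7 kcal/mol barrier in electronic energy above the complex of the two partners at B3LYP-D3(BJ)/def2-SVP in the gas phase. Right beside it stands a 21.0 kcal/mol barrier in electronic energy above the complex of the two partners at ωB97M-V/def2-TZVP//B3LYP-D3(BJ)/def2-SVP in the gas phase. On the height of the climb: the blind forecast of 28.0 kcal/mol for the barrier in electronic energy above the complex of the two partners at B3LYP-D3(BJ)/def2-SVP in the gas phase lies 8.3 kcal/mol over the calculated value. The blind forecast that the transition state would be central does not hold: judged by how far the bond changes have come, the transition state is early.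

Do the two new bonds change together or one after the other? Look at the summit itself. At the transition state, C3-C9 and C1-O7 are about equally far along. Now look along the whole stretch: C3-C9 reaches half of its change at 40% of the stretch of the path in which the bonds change, and C1-O7 reaches half of its change at 39% of that stretch. As for the sequence, the blind forecast that C1-O7 would change before C3-C9 along the path stays open: the calculation does not settle it.

Next comes the shape of the whole path. The forecast that the path would run in two stages does not hold: the path has a single stage.

Finally, go to the product end and look at the same two bonds in the finished ring. 100% into the stretch of the path in which the bonds change, the electronic energy at B3LYP-D3(BJ)/def2-SVP in the gas phase stands at 23.1 kcal/mol below the complex of the two partners; C3-C9 is 1.58 Å long (bond order 0.90), C1-O7 is 1.40 Å long (0.97).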